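I start from the frontier orbitals, and for that I need the molecules in front of me. The step as drawn: `c1csc([C:8]#[N+:7][O-:6])c1.O=C[CH:1]=[CH2:2]>>O=C[C@@H:1]1[C:8](c2cccs2)=[N:7][O:6][CH2:2]1`. Partner A is `[O-:6][N+:7]#[C:8]c1cccs1`, which bears O6, N7 and C8, and partner B is `[CH2:2]=[CH:1]C=O`, which bears C1 and C2.

Partner A has the HOMO of partner A at -6.3 eV at B3LYP-D3(BJ)/def2-SVP and the LUMO of partner A at -1.7 eV at B3LYP-D3(BJ)/def2-SVP. Partner B has the HOMO of partner B at -7.1 eV at B3LYP-D3(BJ)/def2-SVP and the LUMO of partner B at -2.0 eV at B3LYP-D3(BJ)/def2-SVP. Which pairing of a filled orbital with an empty one lies closer? I set the two pairings side by side: the gap from the HOMO of partner B to the LUMO of partner A at B3LYP-D3(BJ)/def2-SVP, 5.4 eV, is larger than the gap from the HOMO of partner A to the LUMO of partner B at B3LYP-D3(BJ)/def2-SVP, 4.4 eV.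

Now I turn to the structures. The step drawn here, read from left to right, is a 1,3-dipolar cycloaddition of a nitrile oxide to an alkene. C8 carries a five-membered ring with sulfur in it. C1 carries the aldehyde group, and C2 is a bare methylene end. Partner A bears a formal plus on N7 and a formal minus on O6, and the product as drawn has neither. Two bonds form: C8-C1 and O6-C2. C1-C2 drops to a single bond. C8-N7 is drawn triple on the left and double on the right. The new ring holds O6, N7, C8, C1 and C2.

That leaves me three questions. Do the two new bonds grow in one go, or does one run ahead? How far has each come at the saddle point? How high is that point?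

I take the geometry next. The optimised saddle point has a single imaginary frequency of 407i cm-1 and lengths of 2.25 Å for C8-C1 and 2.13 Å for O6-C2 at the transition state. Against those stand C8-C1 measuring 1.53 Å at the product end of the path and O6-C2 measuring 1.45 Å.

Then I need bond orders. Bond orders are Wiberg bond orders in the IAO basis and charges are IAO charges, at B3LYP-D3(BJ)/def2-SVP. The bond order of C8-C1 at the transition state, 0.28, and that of O6-C2, 0.31, are about the same. In the old framework I find a C8-N7 bond order of 2.05 at the transition state, a C1-C2 bond order of 1.54 and an O6-N7 bond order of 1.38. As for progress, C8-C1 has made 29% of its change in bond order, and O6-C2 has made 32% of its change in bond order. O6-C2 and C8-C1 are about equally far along at the transition state, and along the path O6-C2 and C8-C1 change together. The path runs in one stage, and the saddle point is early.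

The height is still open. The level is ωB97M-V/def2-TZVP//B3LYP-D3(BJ)/def2-SVP in the gas phase, the energies are given in enthalpy and a barrier is counted from the separated molecules, unless something else is named. The calculation gives a 10.3 kcal/mol barrier above the separated molecules, in enthalpy at ωB97M-V/def2-TZVP//B3LYP-D3(BJ)/def2-SVP in the gas phase. Where does the step end? It ends at a reaction energy of -43.6 kcal/mol between the separate, relaxed molecules of the two sides, in enthalpy at ωB97M-V/def2-TZVP//B3LYP-D3(BJ)/def2-SVP in the gas phase.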